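Exam question: follow the step below from the reactant end of its path to the product end, and state its barrier and the place of its transition state. `COC(=O)C[N+:4](=[CH2:2])[O-:6].C/[CH:5]=[CH:1]\C(F)(F)F>>COC(=O)C[N:4]1[CH2:2][C@@H:1](C(F)(F)F)[C@@H:5](C)[O:6]1`

Answer: N4 carries a formal positive charge and three bonded neighbours: the methylene carbon C2, joined to it by a double bond, the oxygen O6, which bears a formal negative charge, and a methylene group that leads to the methyl ester group. On the alkene, C5 bears the methyl group and C1 bears the trifluoromethyl group, and each of the two carbons carries one hydrogen. The step drawn here, read from left to right, is a 1,3-dipolar cycloaddition of a nitrone to an alkene. Two bonds form, C2-C1 and O6-C5. C2-N4 drops to a single bond, and C1-C5 drops to a single bond. The product as drawn has a five-membered ring of N4, C2, C1, C5 and O6, with the ester side chain on N4, the trifluoromethyl group on C1 and the methyl group on C5, and it carries no formal charges. The path followed in the calculation has the endo shape, with the methyl group as the reference group. Two matters stay open: the place of the transition state on the path and the order in which the two new bonds change.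

For the energies that come next, unless something else is named, barriers are counted from the complex of the two partners and given in electronic energy, in the gas phase, at B3LYP-D3(BJ)/def2-SVP. The charges are IAO charges and the bond orders are of Wiberg's kind, in the IAO basis. The atoms to watch are the pair C2 and C1 and the pair O6 and C5. Once 2% of the stretch of the path in which the bonds change lies behind, the electronic energy at B3LYP-D3(BJ)/def2-SVP in the gas phase has come to 3.6 kcal/mol above the complex of the two partners; C2-C1 measures 2.85 Å (bond order 0.04), O6-C5 measures 2.60 Å (0.06).

Where does the transition state lie? The transition state lies at 55% of the stretch of the path in which the bonds change. At this place the same two pairs of atoms are the ones to read. Once 55% of the stretch of the path in which the bonds change lies behind, the electronic energy at B3LYP-D3(BJ)/def2-SVP in the gas phase has come to 11.8 kcal/mol above the complex of the two partners; C2-C1 measures 2.23 Å (bond order 0.35), O6-C5 measures 2.07 Å (0.36). The calculation gives a barrier of 11.8 kcal/mol at B3LYP-D3(BJ)/def2-SVP in the gas phase, in electronic energy, above the complex of the two partners. Beside it stands a barrier of 15.2 kcal/mol at ωB97M-V/def2-TZVP//B3LYP-D3(BJ)/def2-SVP in the gas phase, in electronic energy, above the complex of the two partners.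

How far have the bond changes come at the transition state? Judged by how far the bond changes have come at the transition state, 37% on average (under 40% early, over 60% late), the transition state is early; the per cent of the stretch says where it lies on the way, which is another measure. Which of the two new bonds, C2-C1 or O6-C5, has come further at the transition state? At the transition state, O6-C5 and C2-C1 are about equally far along. Along the path the bonds change in one stage. Do C2-C1 and O6-C5 change together or one after the other? Along the path O6-C5 and C2-C1 change together. At which point of the stretch does each of the two reach the middle of its change? C2-C1 reaches half of its change at 63% of the stretch of the path in which the bonds change, and O6-C5 reaches half of its change at 62% of that stretch.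

The point at 55% of the stretch of the path in which the bonds change is not the path's end: its energy stands 36.6 kcal/mol above the minimum at the product end of the path. The step as a whole comes to a reaction energy of -24.8 kcal/mol at B3LYP-D3(BJ)/def2-SVP in the gas phase, in electronic energy, between the minima at the two ends of the path.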